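The bonds that have to be made and broken carry their atom labels in `C[CH:4]([CH:5]=O)[CH2:7][O:9]N>>C[CH:4]=[CH2:7].N[O:9][CH:5]=O`. The steps classed with this one are steps that start from one molecule, taken from two public data sets and computed anew; they share one pattern of bonds with it: a carbon-oxygen bond forms, a carbon-carbon bond breaks, a carbon-oxygen bond breaks and a carbon-carbon single bond becomes a double bond. For the class it counts which bonds change and which of them share an atom, nothing else in the molecule; no member has more than 10 non-hydrogen atoms. The reactant is an open chain of three carbons with an aldehyde group at one end and an aminooxy group at the other. C4 is the branch point of that chain: it bears a methyl group, one hydrogen, the formyl carbon C5 and the methylene carbon C7. C5 carries the carbonyl oxygen and one hydrogen. C7 carries two hydrogens and O9, and O9 carries the amino group. C5-O9 forms between the aldehyde carbon and the oxygen of the aminooxy group. C4-C5 breaks, which detaches the formyl unit from the chain, and C7-O9 breaks, which parts the oxygen from its methylene carbon. C4-C7 rises to a double bond. At the saddle point, C4, C5, O9 and C7 form a ring of four atoms. The products are propene, with the methyl group on C4, and a formyl compound whose C5 now bears O9, with the amino group on that oxygen. On geometries from B3LYP-D3(BJ)/def2-SVP throughout: electronic energies in the gas phase, with barriers from the minimum at the reactant end of the path. Between M06-2X/def2-TZVP and ωB97M-V/def2-TZVP this step's barrier moves by -1.8 kcal/mol: from 63.5 kcal/mol to 61.7 kcal/mol. Over 343 steps of the class, computed alike, that change has a median of -2.2 kcal/mol; its middle eight tenths run from -3.1 kcal/mol to -0.5 kcal/mol: this step lies inside that span. What to allow for on a next step of this class computed alike: 1.7 kcal/mol around the barrier at M06-2X/def2-TZVP with the class's median added, as in eight of ten or more of these steps. This step's own barriers, 63.5 kcal/mol at M06-2X/def2-TZVP and 61.7 kcal/mol at ωB97M-V/def2-TZVP, differ by 1.8 kcal/mol; the class's median added gives a sum of 61.3 kcal/mol, 0.4 kcal/mol away: within the allowance. This step is itself among the 343 steps counted.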